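The forecaster could see the two drawn structures, the list of bonds that change, the level of theory and the medium; it could see no energy, no length and no bond order. The reaction is `C/[C:8](N)=[N:9]\[C:1](N)=[C:4](/C)N>>C[C:8]1(N)[N:9]=[C:1](N)[C:4]1(C)N`. The reactant `C/[C:8](N)=[N:9]\[C:1](N)=[C:4](/C)N` is an open chain in which C8, N9, C1 and C4 stand in a row. C8 bears a methyl and an amino group, C1 bears an amino group, and C4 bears a methyl and an amino group. In the product `C[C:8]1(N)[N:9]=[C:1](N)[C:4]1(C)N` these four atoms make a four-membered ring. C8-C4 forms, C8-N9 drops to a single bond, C1-N9 rises to a double bond, and C1-C4 drops to a single bond. Nothing leaves the molecule, so the product side is one molecule, and the reacting atoms at the transition state form a ring of four atoms.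

The forecaster reasoned that closing so small a ring from an open conjugated chain should be costly. It reasoned that the reactant would give up delocalisation over both of its double bonds and the three amino groups, and that the product would keep only one double bond inside a small ring. The forecaster argued that the two new tetrahedral carbons would press their amino and methyl groups close to each other. The product was therefore expected to lie above the reactant, and the transition state was expected to carry much of that cost. The forecaster thought that some polar character between the two chain termini might ease the closure, but it expected a high barrier all the same. Because the product should be the less stable side, the forecaster concluded that the transition state would look like the product, with the new bond expected to be fairly short.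

Now the calculation, beginning with geometry. The saddle point shows C8-C4 measuring 2.19 Å at the transition state. For the electronic picture, by bond order is meant the Wiberg bond order in the IAO basis, by charge the IAO charge, at B3LYP-D3(BJ)/def2-SVP on the data set's geometries. The calculation gives C8-C4 with a bond order of 0.39 at the transition state, and C8-C4 has made 43% of its change in bond order. Around the ring it gives C8-N9 with a bond order of 1.20, C1-N9 with a bond order of 1.45 and C1-C4 with a bond order of 1.18. The two atoms of the new bond appear as C8 with a charge of 0.24 e and C4 with a charge of -0.03 e.

The next question is how high the saddle point lies. On the convention: unless something else is named, an energy here is an electronic energy at B3LYP-D3/TZVP in the gas phase, and a barrier is counted from the reactant as the data set optimised it on its own. The RGD1 data set reports no path followed from this saddle point at a DFT level; it assigned the saddle point to this reaction with a trained classifier; the energies, at B3LYP-D3/TZVP, are the set's own, and the bond orders and charges are ours, at B3LYP-D3(BJ)/def2-SVP on the set's geometries. The calculation gives a barrier in electronic energy at B3LYP-D3/TZVP in the gas phase (above the reactant as the data set optimised it on its own) that comes to 28.6 kcal/mol. For the two sides it gives a reaction energy of 8.4 kcal/mol in electronic energy at B3LYP-D3/TZVP in the gas phase (between the molecules of the two sides, each as the data set optimised it on its own). The way back has a reverse barrier of 20.2 kcal/mol in electronic energy at B3LYP-D3/TZVP in the gas phase (above the product as the data set optimised it on its own).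

The verdicts come item by item. On the barrier: the blind forecast of 40.0 kcal/mol for the barrier in electronic energy at B3LYP-D3/TZVP in the gas phase (above the reactant as the data set optimised it on its own) lies 11.4 kcal/mol over the calculated value. On the length of the new bond: the blind forecast of 2.10 Å for C8-C4 at the transition state is 0.09 Å shorter than the calculated value and counts as a hit. On the position of the transition state: the blind forecast that the transition state would be late does not hold: the saddle point is central.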